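All four paths start from the same two molecules, the dipole `CC(=O)/[CH:1]=[N+:2](/C)[O-:5]` and the imine `COC[N:8]=[CH2:6]`. The dipole carries its formal charges on N2 and O5, and its three atoms C1, N2 and O5 add across the double bond between C6 and N8. In each path two bonds form and the reacting atoms form a ring of five atoms. In each, C1-N2 drops to a single bond, and C6-N8 drops to a single bond. The non-reacting carbonyl group on C1 is s-trans throughout.

The fork lies in which end meets which. One way round, drawn as `CC(=O)/[CH:1]=[N+:2](/C)[O-:5].COC[N:8]=[CH2:6]>>COC[N:8]1[O:5][N:2](C)[C@@H:1](C(C)=O)[CH2:6]1`, the imine carbon C6 goes to the dipole carbon C1 and N8 goes to the dipole oxygen O5, and the new bonds are C1-C6 and O5-N8.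

For the exo carbon to dipole carbon path and for the endo carbon to dipole carbon path alike: this way round is one of two ways in which these two partners could add; calculation alone does not settle which way such partners take in an experiment.

The other way round, drawn as `CC(=O)/[CH:1]=[N+:2](/C)[O-:5].COC[N:8]=[CH2:6]>>COC[N:8]1[C@@H:1](C(C)=O)[N:2](C)[O:5][CH2:6]1`, C6 goes to the dipole oxygen O5 and N8 goes to C1, and the new bonds are C1-N8 and O5-C6. Each pairing comes in two forms. In the exo form the methoxymethyl group on N8 points away from N2, the dipole's middle atom; in the endo form it points to the side of N2. That leaves two questions open. Which pairing of ends comes with the smaller barrier, and how much does exo or endo count within a pairing?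

Start with the geometry at each transition state, and ask how far the new bonds have come. By bond order is meant the Wiberg bond order in the IAO basis, at B3LYP-D3(BJ)/def2-SVP. For the pairing with the dipole carbon, the optimised structures show lengths of 1.89 Å for C1-C6 and 2.16 Å for O5-N8 at the transition state of the exo carbon to dipole carbon path. Here C1-C6 stands at 58% of its change in bond order, and O5-N8 stands at 38% of its change in bond order. Beside these stand lengths of 1.82 Å for C1-C6 and 2.19 Å for O5-N8 at the transition state of the endo carbon to dipole carbon path. Here C1-C6 stands at 64% of its change in bond order, and O5-N8 stands at 37% of its change in bond order.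

Now the pairing with the dipole oxygen, where the optimised structures show lengths of 1.95 Å for C1-N8 and 1.98 Å for O5-C6 at the transition state of the endo carbon to dipole oxygen path. Here C1-N8 stands at 45% of its change in bond order, and O5-C6 stands at 44% of its change in bond order. Beside these stand lengths of 2.11 Å for C1-N8 and 1.90 Å for O5-C6 at the transition state of the exo carbon to dipole oxygen path. Here C1-N8 stands at 40% of its change in bond order, and O5-C6 stands at 50% of its change in bond order.

How high is each barrier? The setting, unless another is named: electronic energy, ωB97M-V/def2-TZVP//B3LYP-D3(BJ)/def2-SVP, the gas phase; a barrier is measured from the separated molecules. In the calculation, in rising order of the barrier in electronic energy above the separated molecules at ωB97M-V/def2-TZVP//B3LYP-D3(BJ)/def2-SVP in the gas phase: the endo carbon to dipole oxygen path, 10.1 kcal/mol; the exo carbon to dipole oxygen path, 13.2 kcal/mol; the exo carbon to dipole carbon path, 20.5 kcal/mol; the endo carbon to dipole carbon path, 22.3 kcal/mol. Across the series this comes to a range of 12.2 kcal/mol between the lowest and the highest value of the barrier in electronic energy above the separated molecules at ωB97M-V/def2-TZVP//B3LYP-D3(BJ)/def2-SVP in the gas phase in the series.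

Within the oxygen pairing, the endo carbon to dipole oxygen path is favoured over the exo carbon to dipole oxygen path, of the paths computed: the barrier in electronic energy above the separated molecules at ωB97M-V/def2-TZVP//B3LYP-D3(BJ)/def2-SVP in the gas phase of the exo carbon to dipole oxygen path lies 3.1 kcal/mol above that of the endo carbon to dipole oxygen path. Across the fork, the barrier in electronic energy above the separated molecules at ωB97M-V/def2-TZVP//B3LYP-D3(BJ)/def2-SVP in the gas phase of the exo carbon to dipole carbon path lies 10.4 kcal/mol above that of the endo carbon to dipole oxygen path. For the fourth path, the barrier in electronic energy above the separated molecules at ωB97M-V/def2-TZVP//B3LYP-D3(BJ)/def2-SVP in the gas phase of the endo carbon to dipole carbon path lies 12.2 kcal/mol above that of the endo carbon to dipole oxygen path.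

Back to the transition states, one question at a time. Where does each stand between the starting molecules and the product? As computed, the transition state is central in all four paths. Which new bond has come further? In the calculation, C1-C6 is further along than O5-N8 at the transition state of the exo carbon to dipole carbon path, and at the transition state of the endo carbon to dipole carbon path, C1-C6 is further along than O5-N8. For the oxygen pairing, C1-N8 and O5-C6 are about equally far along at the transition state of the endo carbon to dipole oxygen path.

Last, look at what the paths make. In `COC[N:8]1[CH2:6][C@H:1](C(C)=O)[N:2](C)[O:5]1` the ring runs N8, O5, N2, C1, C6, with O5 between two nitrogens. In `COC[N:8]1[CH2:6][O:5][N:2](C)[C@@H:1]1C(C)=O` the ring runs N8, C1, N2, O5, C6, with O5 between N2 and C6, and C1 between two nitrogens. Within a pairing, the exo and endo products are drawn as mirror images, with opposite configuration at C1, as `COCN1C[C@@H](C(C)=O)N(C)O1` and `COCN1CON(C)[C@H]1C(C)=O` show beside the two above. The hand drawn is arbitrary: the partners are achiral, so each path gives both enantiomers. For these products, the calculation has, in rising order of the reaction energy in electronic energy between the separate, relaxed molecules of the two sides at ωB97M-V/def2-TZVP//B3LYP-D3(BJ)/def2-SVP in the gas phase: the endo carbon to dipole oxygen path, -27.8 kcal/mol, and the exo carbon to dipole oxygen path, -27.8 kcal/mol, about the same; the endo carbon to dipole carbon path, -2.7 kcal/mol, and the exo carbon to dipole carbon path, -2.7 kcal/mol, about the same.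

Does the reaction energy go along with the barrier here?

Among the four paths, in every pair that differs in both, the lower barrier in electronic energy above the separated molecules at ωB97M-V/def2-TZVP//B3LYP-D3(BJ)/def2-SVP in the gas phase goes with the lower reaction energy between the separate, relaxed molecules of the two sides; in two further pairs the barrier differs though the reaction energy does not.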